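Student: What does it take to run `C=[C:4]([O:1]N)/[C:3](C)=[C:7](/C)N>>C=[C:4]=[C:3](C)[C:7](C)(N)[O:1]N`, and where along the way do the bonds change?

Tutor: Start with what the drawing gives you, and take your time over it. In the reactant `C=[C:4]([O:1]N)/[C:3](C)=[C:7](/C)N`, C4 carries the oxygen O1 of an aminooxy group and is joined to a methylene end by a double bond. Its neighbour C3 carries a methyl group. C3 is joined to C7 by a double bond, and C7 carries a methyl group and an amino group. Now set the product `C=[C:4]=[C:3](C)[C:7](C)(N)[O:1]N` beside it. There O1 sits on C7, which keeps its methyl and amino groups. The methylene carbon, C4 and C3 are linked by two cumulated double bonds, which makes the product an allene. The methyl groups and the amino group stay where they are, and the nitrogen stays on O1.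

Four bonds are involved. C7-O1 forms and C4-O1 breaks. C3-C7 drops to a single bond, and C4-C3 rises to a double bond. The reacting atoms O1, C4, C3 and C7 form a ring of four atoms at the transition state.

Before we open the calculation, here is how a forecaster would think from the structures alone. The forecaster pictured the oxygen swinging over the C4-C3-C7 unit. It reasoned that the overlap in such a shift would be awkward. The forecaster mistook the aminooxy group for a reasonably good leaving group, though its strongly basic anion makes it a poor one, and reasoned that positive charge developing on C7 should draw help from the lone pair of the amino nitrogen. The methyl groups on C3 and C7 should add a little more help. The forecaster concluded that C4-O1 would change before C7-O1. Separated charge and awkward overlap should both push the barrier up, and the forecaster guessed a height for it on those terms. The forecaster expected the transition state near the middle of the path. It expected one continuous stage with no hidden intermediate.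

Now walk along the path with the calculation. Energies are given in electronic energy at B3LYP-D3(BJ)/def2-SVP in the gas phase, unless something else is named, and a barrier is counted from the minimum at the reactant end of the path. By bond order is meant the Wiberg bond order in the IAO basis, by charge the IAO charge.

Where does the transition state lie? The transition state comes at 44% of the stretch of the path in which the bonds change. Stand there and look at the two carbon-oxygen bonds at O1. 44% into the stretch of the path in which the bonds change, the electronic energy at B3LYP-D3(BJ)/def2-SVP in the gas phase stands at 55.7 kcal/mol above the minimum at the reactant end of the path; C7-O1 is 1.96 Å long (bond order 0.37), C4-O1 is 1.76 Å long (0.51). The blind forecast that the transition state would be central holds: judged by how far the bond changes have come, the transition state is central.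

Next comes the height of that saddle point. The climb comes out as a barrier of 55.7 kcal/mol in electronic energy above the minimum at the reactant end of the path at B3LYP-D3(BJ)/def2-SVP in the gas phase. Beside it stands a barrier of 56.6 kcal/mol in electronic energy above the minimum at the reactant end of the path at ωB97M-V/def2-TZVP//B3LYP-D3(BJ)/def2-SVP in the gas phase. The blind forecast of 38.0 kcal/mol for the barrier in electronic energy above the minimum at the reactant end of the path at B3LYP-D3(BJ)/def2-SVP in the gas phase was 17.7 kcal/mol too low.

Now take the second part of your question. Do the two carbon-oxygen bonds change together or one after the other? Each bond has its own mark on the path. C4-O1 reaches half of its change at 45% of the stretch of the path in which the bonds change, and C7-O1 reaches half of its change at 52% of that stretch. As to the sequence, the blind forecast that C4-O1 would change before C7-O1 along the path has the numbers leaning in its favour: they put C4-O1 ahead, though not by enough on every measure for a firm call.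

What about the shape of the whole profile? The forecast that the path would run in one stage holds: the path has a single stage.

Now go past the saddle point and look at the same two bonds once more. 98% into the stretch of the path in which the bonds change, the electronic energy at B3LYP-D3(BJ)/def2-SVP in the gas phase stands at 28.5 kcal/mol above the minimum at the reactant end of the path; C7-O1 is 1.53 Å long (bond order 0.81), C4-O1 is 2.34 Å long (0.03). At 98% of that stretch the path is not yet at its end: the energy there lies 13.9 kcal/mol above the minimum at the product end of the path. The calculation gives a reaction energy in electronic energy between the minima at the two ends of the path at B3LYP-D3(BJ)/def2-SVP in the gas phase that comes to 14.6 kcal/mol.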